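In `O=[C:6]=[CH:4]/[CH:3]=[C:9](/c1ccc(Br)cc1)[CH:5]=[CH2:7]>>O=[C:6]1[CH2:7][CH:5]=[C:9](c2ccc(Br)cc2)[CH:3]=[CH:4]1`, the groups at the reacting atoms are a ketene carbon, C6, doubly bonded to the oxygen and to C4, and a methylene end, C7, of the vinyl group on C9. The step drawn here, read from left to right, is a six-electron ring closure of a dienylketene to a cyclohexa-2,4-dienone. The para-bromophenyl group sits on C9 beside that vinyl group, and C9 carries no hydrogen. On the left stands an open chain with the ketene unit at one end, a hydrogen each on C4 and C3, and a double bond between C3 and C9. The drawing puts C4 and C5 on the same side of that double bond. On the right stands a six-membered ring ketone with an aryl substituent. The new bond on the product side is C6-C7, which closes the ring. C6-C4 drops to a single bond, leaving C6 as the carbonyl carbon. C3-C9 drops to a single bond and C4-C3 rises to a double bond. C5-C7 drops to a single bond and C9-C5 rises to a double bond. In the product C7 is a ring methylene between C6 and C5, and C9 lies opposite C6 in the ring. One set of geometries, optimised at B3LYP-D3(BJ)/def2-SVP, serves both levels; a reaction energy is the difference between the minima at the two ends of the path; the comparison is of electronic energies in the gas phase. This step's reaction energy reads -28.2 kcal/mol at B3LYP-D3(BJ)/def2-SVP and -25.8 kcal/mol at B3LYP-D3(BJ)/def2-TZVP: a shift of +2.4 kcal/mol. In this class, with 67 steps counted, the median shift is +2.7 kcal/mol and eight of ten fall between +2.2 kcal/mol and +3.1 kcal/mol; among those counted, this step lies inside that span. As to a further step of the class, add 2.7 kcal/mol to its reaction energy at B3LYP-D3(BJ)/def2-SVP to estimate the one at B3LYP-D3(BJ)/def2-TZVP, with a margin of 0.5 kcal/mol (how far the span above reaches from its median); that margin is on the change of level alone. On this step: -28.2 kcal/mol plus 2.7 kcal/mol gives -25.5 kcal/mol; the value computed at B3LYP-D3(BJ)/def2-TZVP is -25.8 kcal/mol; 0.3 kcal/mol apart, inside the margin.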